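`[Rh+2:2]<-1<-2<-3<-4(<-[n:3]5c(cncc5-c5ccc6c([cH:1]5)CC(=O)N6)N[C@@H](CO)c5ccccc5)([O:4]C(=[O:6])C(C)(C)C)<-[c]5(C)[c]4([c]3([c-]1(C)[c]52C)C)C`

Across this step the ring of methyl-bearing carbons remains on the metal, N3 of the pyrazine remains attached to Rh2, and O4 remains on Rh2 as well. The amino side chain, with its stereocentre carrying a phenyl group and a hydroxymethyl arm, passes through untouched, as does the tert-butyl group of the carboxylate. The whole step reads `[Rh+2:2]<-1<-2<-3<-4(<-[n:3]5c(cncc5-c5ccc6c([cH:1]5)CC(=O)N6)N[C@@H](CO)c5ccccc5)([O:4]C(=[O:6])C(C)(C)C)<-[c]5(C)[c]4([c]3([c-]1(C)[c]52C)C)C>>[Rh+2:2]1<-2<-3<-4<-5(<-[c]6(C)[c]5([c-]4([c]2([c]63C)C)C)C)(<-[O:4]=C([OH:6])C(C)(C)C)<-[n:3]2c(N[C@H](c3ccccc3)CO)cncc2-c2[c:1]1c1CC(=O)Nc1cc2`. The step is a carbon-hydrogen cleavage at rhodium in which a bound carboxylate takes the hydrogen. At the start Rh2 bears pentamethylcyclopentadienyl and pivalate. The geometries and energies were obtained with the neural network potential OrbMol v2. The system bears one positive charge, with no counterion. The pyrazine ring carries the amino side chain on the carbon at N3 on one side and, on the carbon at N3 on the other, a benzene ring fused to a lactam. C1 belongs to that benzene ring, next to the carbon joined to the pyrazine, and it carries H1. O6 sits on the same carboxylate carbon as O4. In the drawing Rh2-C1 and H1-O6 form while C1-H1 breaks. A new ring closes as a result, running from Rh2 through N3, the pyrazine carbon, the benzene carbon joined to it, and C1, and the carboxylate leaves the step as an acid held through O4.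

How near does C1 lie to the metal before the hydrogen moves? At the start C1 touches Rh2, although the drawing gives no bond. Rh2-C1 is 2.60 Å in the starting form, 2.21 Å at the top of the barrier and 2.04 Å in the final form. How far has the hydrogen travelled at the top of the barrier, and along what line? C1-H1 passes from 1.09 Å in the starting form to 1.35 Å at the top of the barrier. H1-O6 passes from 1.31 Å at the top of the barrier to 0.99 Å in the final form. The angle C1-H1-O6 measures 165° at the top of the barrier. What becomes of the hold of O4 on the metal while O6 takes the hydrogen? Rh2-O4 comes to 2.12 Å at the top of the barrier, against 2.06 Å in the starting form and 2.17 Å in the final form. What angles does the metal keep around C1 as the new ring forms? The angle N3-Rh2-C1 passes from 76° at the top of the barrier to 78° in the final form. At the top of the barrier the angle O4-Rh2-C1 comes to 101°.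

What does the passage cost, and on which side does the balance lie? OrbMol v2 aims to copy ωB97M-V/def2-TZVPD; a small network trained at this level on like steps corrected the electronic energies. Zero-point energy is not part of the electronic energies, while a hydrogen moves in this step. Values are gas-phase electronic energy, counted from the starting form. The passage costs a 7.7 kcal/mol barrier. The barrier belongs to a single starting conformer. The start is the form with one arm of the carboxylate free, and the cost of reaching it from the chelate is not counted. The second minimum sits 5.6 kcal/mol below the first. The final form faces 13.3 kcal/mol for the reverse step.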